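What can `CCC` and `NC=O` make of each other, and how high are the barriers?

Begin with the bonds to be made and broken. One answer, with labels on the reacting atoms, is `C[CH2:1]C.N[CH:3]=[O:6]>>C[CH:1](C)[C@H:3](N)[OH:6]`. Call this channel 1. Here C1-C3 and H1a-O6 form, C1-H1a breaks, and C3-O6 drops to a single bond. In the reactants, the central carbon C1 carries H1a, and C3 is double-bonded to O6 and also carries the nitrogen. In the product, the two molecules have become one: C1 is bonded to C3, and the former H1a is bonded to O6.

Channel 3 has the same four bonds and the same labels: `C[CH2:1]C.N[CH:3]=[O:6]>>C[CH:1](C)[CH:3](N)[OH:6]`. The two go by different names, but they are one and the same reaction, which gives both enantiomers of the product. The product of channel 1, `C[CH:1](C)[C@H:3](N)[OH:6]`, is drawn with a configuration marked at C3, and the product of channel 3 is drawn as `CC(C)C(N)O`, with no such mark. Any gap between the numbers for these channels comes only from the shapes of the structures computed, not from the hand or stereo mark drawn.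

Channel 2 makes a different set of changes: `N[CH:3]=[O:6].C[CH2:1][CH3:7]>>N[CH2:3][OH:6].C[CH:1]=[CH2:7]`. Its labels are its own. H1b stands on the central carbon C1, and H7 stands on the end carbon C7. Here C3-H7 and O6-H1b form, H7-C7 and H1b-C1 break, C1-C7 rises to a double bond, and C3-O6 drops to a single bond. The product side holds two molecules, `NCO` and `C=CC`, and the two carbon skeletons stay apart.

One convention belongs here: bond orders are Wiberg bond orders in the IAO basis, at B3LYP-D3(BJ)/def2-SVP on the data set's geometries.

That leaves three open questions. How far has each bond come at each saddle point? How high is each barrier? Do channel 1 and channel 3, with their shared list of bonds, come to the same saddle point in every respect?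

Take channel 1. At its transition state the reacting atoms form a ring of four atoms, and the calculation finds lengths of 2.20 Å for C1-C3 and 1.20 Å for H1a-O6 and 1.51 Å for C1-H1a at the transition state of channel 1. How far have these bonds come? On average the three forming and breaking bonds stand at 51% of their change in bond order.

Channel 3 also has a ring of four atoms at its transition state, which shows lengths of 2.23 Å for C1-C3 and 1.20 Å for H1a-O6 and 1.53 Å for C1-H1a at the transition state of channel 3. On the progress of its bonds, on average the three forming and breaking bonds stand at 51% of their change in bond order.

In channel 2 the reacting atoms form a ring of six atoms at the transition state, and the optimised structure has lengths of 1.31 Å for C3-H7 and 1.19 Å for O6-H1b and 1.41 Å for H7-C7 and 1.40 Å for H1b-C1 at the transition state of channel 2. And the progress of these four bonds? On average the four forming and breaking bonds stand at 57% of their change in bond order.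

Now the heights. Barriers are counted from the separate reactants, each as the data set optimised it on its own; unless something else is named they are given in electronic energy, in the gas phase, at B3LYP-D3/TZVP. The energies are the RGD1 data set's own, at B3LYP-D3/TZVP; the set assigned each saddle point to its reaction with a trained classifier and reports no path followed from any of them at a DFT level; bond orders and charges are ours, at B3LYP-D3(BJ)/def2-SVP on the data set's geometries.

How high is each barrier? The calculation has them in rising order of the barrier in electronic energy at B3LYP-D3/TZVP in the gas phase (above the separate reactants, each as the data set optimised it on its own): channel 2, 65.0 kcal/mol; channel 1, 81.7 kcal/mol, and channel 3, 82.4 kcal/mol, about the same.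

What of the products? In rising order of the reaction energy in electronic energy at B3LYP-D3/TZVP in the gas phase (between the molecules of the two sides, each as the data set optimised it on its own): channel 1, 5.3 kcal/mol, and channel 3, 5.3 kcal/mol, about the same; channel 2, 30.1 kcal/mol.

What can be said of the outcome? Put channel 1 and channel 2 side by side: the barrier in electronic energy at B3LYP-D3/TZVP in the gas phase (above the separate reactants, each as the data set optimised it on its own) of channel 2 lies 16.7 kcal/mol below that of channel 1. No winner is named among these channels: the data set holds further channels from this reactant that are not told here.

What sets the transition states apart? One question concerns the synchronicity of the bond changes in each channel. In rising order of the synchronicity at the transition state: channel 3, 0.79, and channel 1, 0.80, about the same; channel 2, 0.99.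

Inside channel 1, how do the three forming and breaking bonds stand against one another? At the transition state of channel 1, C1-H1a is further along than C1-C3, and at the transition state of channel 1, H1a-O6 is less advanced than C1-H1a.

And inside channel 3? At the transition state of channel 3, C1-C3 is less advanced than C1-H1a.

Channel 2 has four changing bonds to hydrogen, so ask the same of them. C3-H7, O6-H1b and H1b-C1 are about equally far along at the transition state of channel 2.

On the lengths of its two breaking bonds, H7-C7 at the transition state of channel 2, 1.41 Å, and H1b-C1, 1.40 Å, are about the same.

Where does each saddle point stand between the reactants and the products? The transition state is central in all three channels.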